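The forecaster pictured a ring of six reacting atoms as soon as it saw `C1O[C@H:5]1[CH2:1][O:2][CH3:9]`: H5, C5, C1, O2, C9 and H9. Read off the drawn structures, C5-H5 breaks at the epoxide carbon, C9-H9 breaks at the methyl group, and O2-C1 breaks in the ether link. H9-H5 forms. The fragments left over are `C=O`, `C=C1CO1` and `[H][H]`.

How high did the climb look from the structures alone? The forecaster saw no polar help anywhere in the molecule. It reasoned that two strong bonds from carbon to hydrogen and one carbon-oxygen bond would have to be largely given up in a single pass. It thought that the bond between the two hydrogens would by then be only partly made, and it expected a costly elimination for that reason.

Where on the path would the saddle point lie? The forecaster reasoned that a reaction yielding three fragments should cost energy overall, and it expected the methylene epoxide among them to add to that cost. It concluded that the transition state should lie toward the product side. The two hydrogens were expected to be close already, stretched against free dihydrogen yet clearly bonded. The ether bond was expected to be well past its normal length and approaching separation.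

Now the geometry of the optimised saddle point, beginning with the new bond. The two hydrogens stand with H9-H5 at 0.93 Å at the transition state, on the way to H9-H5 at 0.76 Å at the product end of the path. The blind forecast of 1.05 Å for H9-H5 at the transition state was 0.12 Å too long, which counts as a hit.

The ether link comes next. It starts with O2-C1 at 1.41 Å at the reactant end of the path, and the saddle point has O2-C1 at 2.18 Å at the transition state. On this distance, the forecast of 2.05 Å for O2-C1 was 0.13 Å too short, which counts as a hit.

What of the two bonds from carbon to hydrogen? The structure shows C5-H5 at 1.44 Å and C9-H9 at 1.48 Å. Along the path C5-H5 and C9-H9 change together.

How far has each bond come in terms of bond order? A word on definitions is needed here: charges are IAO charges and bond orders are Wiberg bond orders in the IAO basis, at B3LYP-D3(BJ)/def2-SVP. By that count, O2-C1 has covered 70% of the way to its product bond order at the transition state, and H9-H5 has covered 47% of the way to its product bond order. For the whole set, on average the four forming and breaking bonds stand at 59% of their change in bond order. As to the place of the saddle point on the path, the blind forecast that the transition state would be late does not hold: the transition state is central.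

There remains the height. As a convention, energies are given in electronic energy at M06-2X/def2-TZVP//B3LYP-D3(BJ)/def2-SVP in the gas phase, unless something else is named, and a barrier is counted from the minimum at the reactant end of the path. The calculation finds a reaction energy of 49.1 kcal/mol in electronic energy between the minima at the two ends of the path at M06-2X/def2-TZVP//B3LYP-D3(BJ)/def2-SVP in the gas phase. For the climb itself it arrives at a barrier in electronic energy above the minimum at the reactant end of the path at M06-2X/def2-TZVP//B3LYP-D3(BJ)/def2-SVP in the gas phase that comes to 94.2 kcal/mol. The blind forecast of 72.0 kcal/mol for the barrier in electronic energy above the minimum at the reactant end of the path at M06-2X/def2-TZVP//B3LYP-D3(BJ)/def2-SVP in the gas phase was 22.2 kcal/mol too low.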